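Which groups sit at the reacting atoms in `O=[S@@:9](c1cc(F)cc(F)c1)[O:2][CH2:7][C:1]#[CH:6]>>O=[S@:9](c1cc(F)cc(F)c1)([CH:6]=[C:1]=[CH2:7])=[O:2]`? On the left, S9 bears a phenyl ring with two fluorine atoms meta to sulfur, a doubly bonded oxygen that carries no label, and O2, an oxygen joined by a single bond. O2 is bonded in turn to the methylene carbon C7, and C7 stands on the alkyne carbon C1, which bears no hydrogen. C1 has a triple bond to the terminal carbon C6, which carries one hydrogen.

As drawn, from left to right, this step is a [2,3] rearrangement of a propargyl sulfinate to an allenyl sulfone.

Which bonds are made and which are lost? The new bond C6-S9 joins sulfur to the terminal alkyne carbon, and C7-O2 breaks.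

Which bonds of the chain change in the drawing? C1-C7 rises to a double bond, and O2-S9 rises to a double bond. C6-C1, a triple bond in the reactant, is a double bond in the product.

Which atoms make up the ring at the saddle point? There the reacting atoms form a ring of five atoms: S9, O2, C7, C1 and C6.

What is new in the product? S9 now bears two doubly bonded oxygens, the fluorinated ring and C6, and the allene ends in the methylene carbon C7.

Both barriers count from the reactant at its lowest located minimum, at B3LYP-D3(BJ)/def2-SVP, with geometries and harmonic frequencies of that level, as an ideal gas at 298.15 K and 1 atm; in this class one molecule passes through the saddle point. To the electronic barrier are added the changes in zero-point energy and thermal enthalpy and the entropy term, which is minus the temperature times the change in entropy. +2.0 kcal/mol: that is the correction of this step, whose barrier is 33.1 kcal/mol in electronic energy and 35.1 kcal/mol in free energy. Four in five of 30 counted steps of the class show a correction from 0.0 kcal/mol to +2.3 kcal/mol, median +1.6 kcal/mol; this step's correction lies inside that range. For a further step of the class: its electronic barrier plus 1.6 kcal/mol, margin 1.6 kcal/mol: enough in at least four of five counted steps. Checked on this step itself: 34.7 kcal/mol from the rule, 35.1 kcal/mol from the calculation, a distance of 0.4 kcal/mol, inside the margin.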